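The tetraene in `C[C:6](=[CH2:5])/[CH:9]=[CH:2]\[CH:4]=[CH:11]/[C:10](C=O)=[CH2:3]>>C/[C:6]1=[CH:9]/[CH:2]=[CH:4]\[CH:11]=[C:10](\C=O)[CH2:3][CH2:5]1` carries a methyl group on C6, right beside the chain end C5, and an aldehyde group on C10, right beside the other chain end C3. The four carbons between them, C9, C2, C4 and C11, carry hydrogen and nothing else, while C5 and C3 are plain methylene ends.

As drawn, from left to right, this step is an 8 pi electrocyclic ring closure of an octatetraene.

The overall barrier would be counted from the lowest conformer of the tetraene; the reactant end of the computed path is a coiled form of the chain that lies above that conformer, so a height counted from that end is smaller and is not the overall barrier of the reaction.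

Now the drawing, bond by bond. C5-C3 forms. C5-C6, C9-C2, C4-C11 and C10-C3 each drop to a single bond. C6-C9, C2-C4 and C11-C10 each rise to a double bond. The product as drawn holds a ring of eight carbons, with the methyl group and the aldehyde group both still in place on it.

That leaves a synthetic chemist with a few plain questions. How close do the two methylene ends get at the saddle point? How much of the new bond exists there, and how far have the drawn double bonds shifted along the chain? Does charge move onto or off either end, with a different group beside each one?

The optimised saddle point has C5-C3 at 2.38 Å at the transition state, and the path ends with C5-C3 at 1.53 Å at the product end of the path.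

The bond orders are of Wiberg's kind, in the IAO basis and the charges are IAO charges, at B3LYP-D3(BJ)/def2-SVP.

C5-C3 stands at 21% of its change in bond order at the transition state, with C5-C3 with a bond order of 0.26.

The two double bonds at the chain ends appear there as C5-C6 with a bond order of 1.57 and C10-C3 with a bond order of 1.52.

Of the links that take on double-bond character in the drawing, the saddle point shows C6-C9 with a bond order of 1.25, C2-C4 with a bond order of 1.28 and C11-C10 with a bond order of 1.23.

On the charge question, the methyl side has -0.27 e on C5 at the reactant end of the path and -0.26 e on C5 at the transition state.

The aldehyde side has -0.23 e on C3 at the reactant end of the path and -0.22 e on C3 at the transition state.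

As for its place on the path, the transition state is early.

What remains is the energy: how high is the climb, and where does the step end?

Energies are given in free energy (low modes after Grimme, 1 M) at PBE0-D3(BJ)/def2-TZVP//B3LYP-D3(BJ)/def2-SVP in the gas phase and a barrier is counted from the minimum at the reactant end of the path, unless something else is named.

Along the computed path, the climb comes out as a barrier of 1.5 kcal/mol in free energy (low modes after Grimme, 1 M) above the minimum at the reactant end of the path at PBE0-D3(BJ)/def2-TZVP//B3LYP-D3(BJ)/def2-SVP in the gas phase.

The step ends with a -22.5 kcal/mol reaction energy in free energy (low modes after Grimme, 1 M) between the minima at the two ends of the path at PBE0-D3(BJ)/def2-TZVP//B3LYP-D3(BJ)/def2-SVP in the gas phase.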